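The two molecules carry their groups on or beside the reacting atoms. In `N#C[C:2]([CH:8]=[CH2:7])=[CH2:5]` a cyano group sits on C2, which is joined to the methylene end C5 and to C8, and C8 is joined to the second methylene end C7. Both ends of this diene are unsubstituted methylene carbons. In `O=[N+]([O-])[C:4]#[C:6]C(F)(F)F` the triple bond C4-C6 has a nitro group on C4 and a trifluoromethyl group on C6. The two molecules are each unsymmetrical, and a ring can therefore close in two ways. The meta path forms C7-C6 and C5-C4 and leads to `N#C[C:2]1=[CH:8][CH2:7][C:6](C(F)(F)F)=[C:4]([N+](=O)[O-])[CH2:5]1`. The para path forms C7-C4 and C5-C6 and leads to `N#C[C:2]1=[CH:8][CH2:7][C:4]([N+](=O)[O-])=[C:6](C(F)(F)F)[CH2:5]1`. Each product is a six-membered ring. In each, C8-C2 rises to a double bond, while C7-C8 and C2-C5 each drop to a single bond and C4-C6 drops to a double bond. The products differ in the placing of two groups: on the meta path the nitro-bearing C4 ends up bonded to C5, and on the para path it ends up bonded to C7.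

The forecaster reasoned that the diene should bond to C6 because charge or radical character would then rest on C4 beside the nitro group. It reasoned that the trifluoromethyl group would make C6 still more electron-poor. The forecaster argued that C5 should bond ahead of C7 because the allyl-type fragment left behind would then carry the cyano group on a terminal atom. With C7 bonding first, the cyano group would sit on the central atom of that fragment and would help much less. The forecaster inferred that C5-C6 should lead and that C7-C4 should close later, which would be the para path. The meta path would also bring the cyano and nitro groups close in the forming ring, and the forecaster judged that electrostatically unattractive. The forecaster expected that the para path would have the lower barrier.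

Here the level is ωB97M-V/def2-TZVP//B3LYP-D3(BJ)/def2-SVP in the gas phase, energies are told in electronic energy and a barrier is measured from the separated molecules, save where something else is named. The blind forecast that the para path would have the lower barrier does not hold: the barrier in electronic energy above the separated molecules at ωB97M-V/def2-TZVP//B3LYP-D3(BJ)/def2-SVP in the gas phase on the meta path, 11.4 kcal/mol, and that on the para path, 11.3 kcal/mol, are about the same.

The meta path passes through a saddle point in which the reacting atoms form a ring of six atoms, and there C5-C4 at the meta transition state, 2.36 Å, is shorter than C7-C6, 2.44 Å. How far have these two bonds come? The bond orders are of Wiberg's kind, in the IAO basis, at B3LYP-D3(BJ)/def2-SVP. On that scale C7-C6 has covered 20% of the way to its product bond order at the meta transition state, and C5-C4 has covered 21% of the way to its product bond order. At the meta transition state, C5-C4 and C7-C6 are about equally far along.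

The para path also passes through a saddle point with a ring of six reacting atoms, and there C5-C6 at the para transition state, 2.32 Å, is shorter than C7-C4, 2.47 Å. For its two new bonds, C7-C4 has covered 17% of the way to its product bond order at the para transition state, and C5-C6 has covered 24% of the way to its product bond order. Taking the two saddle points along their paths, the transition state is early in both paths.

The two barriers can now be set side by side: the barrier in electronic energy above the separated molecules at ωB97M-V/def2-TZVP//B3LYP-D3(BJ)/def2-SVP in the gas phase of the para path and that of the meta path lie 0.1 kcal/mol apart, which counts as about the same. The para path and the meta path lie too close to name a winner.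

The two ring products can be compared in the same way: the reaction energy in electronic energy between the separate, relaxed molecules of the two sides at ωB97M-V/def2-TZVP//B3LYP-D3(BJ)/def2-SVP in the gas phase on the meta path, -85.0 kcal/mol, and that on the para path, -85.1 kcal/mol, are about the same. The same two saddle points give a further pair of barriers: the barrier in electronic energy above the separated molecules at B3LYP-D3(BJ)/def2-SVP in the gas phase on the meta path, 5.9 kcal/mol, and that on the para path, 5.6 kcal/mol, are about the same.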